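Let us begin with what the forecaster had in front of it: the structures, the bonds that change, the level of theory, the medium and the question. It had no number from the calculation: no length, no charge, no energy. You stand in the same place for the next few minutes, so read with the same eyes. Here is the reaction as drawn: `C[C:8](=[CH2:4])[C:1](F)=[CH2:2].Fc1ccccc1C[CH:5]=[O:7]>>C[C:8]1=[C:1](F)[CH2:2][C@H:5](Cc2ccccc2F)[O:7][CH2:4]1`.

As drawn, from left to right, this step is a hetero-Diels-Alder reaction of a diene with a heterodienophile.

Partner A is `[CH2:4]=[C:8](C)[C:1](=[CH2:2])F`, which bears C1, C2, C4 and C8, and partner B is `[O:7]=[CH:5]Cc1ccccc1F`, which bears C5 and O7.

What can you read off? In partner A, C4 is a methylene end joined to C8, C8 carries the methyl group and is joined to C1, C1 carries the fluorine, and C2 is the other methylene end. In partner B, C5 is the aldehyde carbon, double-bonded to O7, and it carries the arm with the fluorinated benzene ring. Two bonds form: C2-C5 and C4-O7. The product ring has six atoms, namely C8, C1, C2, C5, O7 and C4. In that ring C1-C8 rises to a double bond, C2-C1 drops to a single bond, C8-C4 drops to a single bond, and C5-O7 drops to a single bond.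

What did the forecaster make of this? The forecaster reasoned that C2 would be the more nucleophilic end of the diene. It expected C5 to be the electrophilic site of the carbonyl. The two new bonds should then form very unevenly. The forecaster reasoned that C2-C5 would be far advanced at the transition state, and that C4-O7 would be long and only weakly engaged. The forecaster reasoned that an unactivated aldehyde and the lack of a catalyst should push the barrier up. The forecaster concluded that the transition state would be central overall, with one bond well formed and the other barely started.

Now to the calculation. This is the endo transition state, and its reacting atoms form a ring of six atoms. The saddle point has a single imaginary frequency of 565i cm-1.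

How far apart are C2 and C5 there? Take C2-C5 at 1.54 Å at the product end of the path as the yardstick; the optimised structure has C2-C5 at 1.99 Å at the transition state. The forecast of 2.05 Å for C2-C5 proved 0.06 Å too long, which counts as a hit.

And the oxygen side? For reference there is C4-O7 at 1.41 Å at the product end of the path, and the saddle point has C4-O7 at 2.09 Å at the transition state. On this carbon-oxygen distance, the forecast of 2.50 Å for C4-O7 proved 0.41 Å too long.

How far have the bonds come? For this question, note that charges are IAO charges and bond orders are Wiberg bond orders in the IAO basis, at B3LYP-D3(BJ)/def2-SVP. The two forming bonds stand at a bond order of 0.50 for C2-C5 at the transition state and a bond order of 0.33 for C4-O7. Against the full change, C2-C5 has made 51% of its change in bond order, while C4-O7 has made 33% of its change in bond order. The two forming bonds have made 42% of their change in bond order on average. The old framework is on the move too. The diene carbons carry a bond order of 1.33 for C1-C8, a bond order of 1.36 for C2-C1 and a bond order of 1.49 for C8-C4. The carbonyl shows a bond order of 1.43 for C5-O7.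

What, then, is the overall look of this saddle point? The blind forecast that the transition state would be central holds: this is a central transition state. C2-C5 is further along than C4-O7 at the transition state. The path has a single stage. And the motion across the saddle? Of the stretching of the two forming bonds in the imaginary mode, C2-C5 makes up 71%.

Where does the charge go? Partner A has given up 0.22 e of charge at the transition state, and partner B has taken up 0.22 e of charge at the transition state. At the carbonyl carbon, compare a charge of 0.28 e on C5 at the reactant end of the path with a charge of 0.18 e on C5 at the transition state. The oxygen pairs a charge of -0.38 e on O7 at the reactant end of the path with a charge of -0.47 e on O7 at the transition state.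

How much does all this cost? Unless the sentence names something else, read every energy as electronic energy at ωB97M-V/def2-TZVP on geometries from B3LYP-D3(BJ)/def2-SVP in the gas phase and every barrier as measured from the separated molecules. Split the climb into what each partner pays to reach this geometry and what the two get back from each other. The 25.4 kcal/mol of electronic energy to distort partner A, the 15.2 kcal/mol of electronic energy to distort partner B and the electronic interaction energy of -22.1 kcal/mol between them add up to the barrier of 18.5 kcal/mol in electronic energy above the separated molecules at B3LYP-D3(BJ)/def2-SVP in the gas phase. Compare the two partners: the electronic distortion energy of partner B at B3LYP-D3(BJ)/def2-SVP in the gas phase, 15.2 kcal/mol, is smaller than that of partner A, 25.4 kcal/mol.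

Across the whole step you get a reaction energy of -29.4 kcal/mol between the separate, relaxed molecules of the two sides, in electronic energy at ωB97M-V/def2-TZVP//B3LYP-D3(BJ)/def2-SVP in the gas phase. The climb itself comes out as a 24.5 kcal/mol barrier above the separated molecules, in electronic energy at ωB97M-V/def2-TZVP//B3LYP-D3(BJ)/def2-SVP in the gas phase. The blind forecast of 28.0 kcal/mol for the barrier in electronic energy above the separated molecules at ωB97M-V/def2-TZVP//B3LYP-D3(BJ)/def2-SVP in the gas phase proved 3.5 kcal/mol too high.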